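What changes, atom by atom, between the two sides of this reaction?

Start with the drawing, `CC(=O)[N-:7]/[N+:1](C)=[N:9]/C.C=CC[CH:5]=[CH2:8]>>C=CC[C@@H:5]1[N:9](C)[N:1](C)[N:7](C(C)=O)[CH2:8]1`, and with what sits at each reacting atom. On the left stands `CC(=O)[N-:7]/[N+:1](C)=[N:9]/C`: N7 carries an acetyl group and a formal negative charge, the middle atom N1 carries a methyl group and a formal positive charge, and N9, joined to N1 by a double bond, carries a methyl group. Its partner is `C=CC[CH:5]=[CH2:8]`: C5 carries an allyl group and one hydrogen, and a double bond joins it to C8, a methylene end. As drawn, from left to right, this step is a 1,3-dipolar cycloaddition of an azimine to an alkene.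

The product is `C=CC[C@@H:5]1[N:9](C)[N:1](C)[N:7](C(C)=O)[CH2:8]1`, a neutral molecule with a five-membered ring of three nitrogen atoms and two carbon atoms. Two bonds form: N9-C5 joins the nitrogen bearing the methyl group to the carbon bearing the allyl group, and N7-C8 joins the nitrogen bearing the acetyl group to the methylene carbon. N9-N1 drops to a single bond, and C5-C8 drops to a single bond. The formal charges on N7 and N1 are gone on the product side. C5 is a stereocentre in the product as drawn.

All energies are electronic energies in the gas phase; the geometries come from B3LYP-D3(BJ)/def2-SVP and stay the same at both levels; reaction energies are differences between the separate, relaxed molecules of the two sides. This step's reaction energy is -44.7 kcal/mol at B3LYP-D3(BJ)/def2-SVP and -45.8 kcal/mol at ωB97M-V/def2-TZVP: the reaction energy shifts by -1.1 kcal/mol. Over 232 counted steps of this class, shifts run from -2.9 kcal/mol to -0.2 kcal/mol in eight cases of ten, with a median of -1.5 kcal/mol; this step is among those counted and lies inside that span. On a further step of the class, take 1.5 kcal/mol off the value at B3LYP-D3(BJ)/def2-SVP, and the result estimates its reaction energy at ωB97M-V/def2-TZVP, give or take 1.4 kcal/mol (how far the span above reaches from its median); such a margin covers the move from one level to the other and says nothing of the error left at the second. On this step: -44.7 kcal/mol less 1.5 kcal/mol gives -46.2 kcal/mol, where ωB97M-V/def2-TZVP gives -45.8 kcal/mol; the difference, 0.4 kcal/mol, is inside the margin.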